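In `O=[c:5]1[o:1][n:2][c:3](-[c:8]2ccccc2C2CCCC2)[o:4]1>>O=[C:5]=[O:1].c1cc[c:8]([N:2]=[C:3]=[O:4])c(C2CCCC2)c1`, C3 bears a benzene ring through C8, the neighbouring ring carbon of C8 bears a cyclopentyl group, and C5 bears a carbonyl oxygen. The step drawn here, read from left to right, is a loss of carbon dioxide from a dioxazolone to an isocyanate (the Lossen type).

The reactant is one molecule, built on a five-membered ring of C5, O1, N2, C3 and O4. Three oxygen atoms stand on C5: the carbonyl oxygen and the ring atoms O1 and O4. N2 has two neighbours, O1 through a single bond and C3 through a double bond. C3 has three neighbours: N2, O4 and C8. The cyclopentyl group stands one ring carbon away from C8, and none of its bonds is among those that change. Outside the five-membered ring, C8 is the one atom with a bond that changes.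

Three bonds break in the step: C8-C3, N2-O1 and C5-O4. One bond forms, C8-N2, and the aryl carbon C8 passes from C3 to N2. With N2-O1 and C5-O4 broken, the five-membered ring is gone and the one molecule has become two. C3-O4 rises to a double bond, and O1-C5 rises to a double bond. C5 now bears two doubly bonded oxygen atoms, O1 and the carbonyl oxygen, and leaves as carbon dioxide. N2 now bears C8, and C3 bears just N2 and O4, an isocyanate group on the benzene ring.

Both barriers are electronic energies in the gas phase, counted from the reactant at its lowest located minimum, on geometries from B3LYP-D3(BJ)/def2-SVP. Between M06-2X/def2-TZVP and ωB97M-V/def2-TZVP this step's barrier moves by -4.7 kcal/mol: from 47.3 kcal/mol to 42.6 kcal/mol. Eight of ten of the 132 steps of its class computed alike show a move between -4.8 kcal/mol and -3.6 kcal/mol, with a median of -4.2 kcal/mol: this step lies inside that span. In eight of ten or more of these steps the class's median, added to the barrier at M06-2X/def2-TZVP, gave the barrier at ωB97M-V/def2-TZVP to within 0.6 kcal/mol: on a next step of the class computed alike allow for that much. For this step the sum is 43.1 kcal/mol and the barrier at ωB97M-V/def2-TZVP 42.6 kcal/mol: 0.5 kcal/mol apart, within the allowance.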